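Which bonds change when this alkyne meets this sulfenic acid, and what sits at the reacting atoms on each side?

Begin with the groups on the reacting atoms in the drawing: `O=[N+]([O-])c1ccc(C[C:1]#[CH:9])cc1.C[S:4][OH:7]>>C[S@@:4](/[CH:9]=[CH:1]/Cc1ccc([N+](=O)[O-])cc1)=[O:7]`. As drawn, from left to right, this step is a syn addition of a sulfenic acid to an alkyne over five centres, giving the vinyl sulfoxide.

On the left stands `[CH:9]#[C:1]Cc1ccc([N+](=O)[O-])cc1`, a terminal alkyne whose triple bond joins C1 and C9. C9 is the end of the chain and carries one hydrogen. C1 carries a methylene group, and that methylene ties it to a benzene ring with a nitro group in the para position. The second molecule on the left is `C[S:4][OH:7]`, the sulfenic acid: S4 carries a methyl group and O7, and O7 carries H7.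

On the right stands a single molecule, `C[S@:4](=[O:7])/[CH:9]=[CH:1]/Cc1ccc([N+](=O)[O-])cc1`, the vinyl sulfoxide. Two bonds are new on this side: C1-H7 forms and C9-S4 forms. O7-H7 breaks, and H7 passes from O7 to C1. C1-C9 drops to a double bond. The sulfur-oxygen bond, drawn single on the left, is drawn double on the right.

In the product, S4 carries the methyl group, C9 and O7, and it is drawn as a stereocentre. C9 carries S4 and its hydrogen, while C1 carries the former H7 and the methylene group. Across the double bond, S4 and the methylene group are drawn trans, which places S4 and H7 cis.

One set of geometries, optimised at B3LYP-D3(BJ)/def2-SVP, serves both levels; a reaction energy is the difference between the separate, relaxed molecules of the two sides; all energies are electronic energies in the gas phase. This step's reaction energy reads -28.5 kcal/mol at M06-2X/def2-TZVP and -31.6 kcal/mol at ωB97M-V/def2-TZVP: a shift of -3.1 kcal/mol. Over 289 counted steps of this class, the same change of level shifts the reaction energy by -2.9 kcal/mol in the median, by -3.4 kcal/mol to -2.6 kcal/mol in eight of ten; among those counted, this step lies inside that span. For a further step in this class, the estimate of the reaction energy at ωB97M-V/def2-TZVP is the value at M06-2X/def2-TZVP less 2.9 kcal/mol, give or take 0.5 kcal/mol, as far as that span reaches from the median; it is the shift's spread that the margin measures: how near either level comes to the true value is another matter. For this step the rule yields -28.5 kcal/mol less 2.9 kcal/mol, that is -31.4 kcal/mol; at ωB97M-V/def2-TZVP the calculation gives -31.6 kcal/mol; the difference, 0.2 kcal/mol, is inside the margin.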